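For the step `C=[CH:8][OH:5].C[C:3](C)=[CH:6]N>>C=[CH:8][C:3](C)(C)[C@H:6](N)[OH:5]`, what is the barrier in two kinds of calculation on one set of geometries, where does the step stand among the steps of its class, and what is to be allowed for on a next step of that class? As drawn, vinyl alcohol carries its hydroxyl group, with O5, on C8, and C8 also bears one hydrogen and a double bond to a methylene end. In the enamine, C3 bears two methyl groups and a double bond to C6, and C6 bears an amino group and one hydrogen. In this step, as in every member of its class, a carbon-carbon bond forms, a carbon-oxygen bond forms, a carbon-oxygen bond breaks and a carbon-carbon double bond becomes a single bond; the members are steps that start from two molecules, all from a public data set and recomputed here. The class takes in which changing bonds share an atom and leaves out all else in a structure; in size the members go up to 10 non-hydrogen atoms. The new carbon-carbon bond is C3-C8, which joins the carbon with the two methyl groups to the carbon of the hydroxyl group. C6-O5 forms between the amino-bearing carbon and the oxygen of that hydroxyl group. C8-O5 breaks, and C3-C6 drops to a single bond. At the saddle point, C3, C6, O5 and C8 form a ring of four atoms. In the product, C3 is a quaternary carbon with a vinyl group, whose inner carbon is C8. C6 now bears a hydroxyl group beside its amino group and is a stereocentre, drawn with one configuration. The geometries come from B3LYP-D3(BJ)/def2-SVP; the barriers, electronic energies in the gas phase, count from the separated molecules. At B3LYP-D3(BJ)/def2-SVP this step's barrier is 50.9 kcal/mol, at ωB97M-V/def2-TZVP 52.9 kcal/mol: a move by +2.0 kcal/mol. Over 179 steps of the class, computed alike, that change has a median of +5.3 kcal/mol; its middle eight tenths run from +2.7 kcal/mol to +9.2 kcal/mol: this step lies under the lower end of that span. For a next step of this class computed alike, add the class's median to its barrier at B3LYP-D3(BJ)/def2-SVP and allow 3.9 kcal/mol either way for the barrier at ωB97M-V/def2-TZVP: of the steps counted, eight of ten or more bear that out. This step itself: 50.9 kcal/mol at B3LYP-D3(BJ)/def2-SVP against 52.9 kcal/mol at ωB97M-V/def2-TZVP, 2.0 kcal/mol apart; with the median added 56.2 kcal/mol, 3.3 kcal/mol apart: within the allowance; on this step the median added makes the miss larger, not smaller; the allowance is the longer of the span's two sides from the median, so a step beyond the end nearer the median can still lie within the allowance. This step is itself among the 179 steps counted.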